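`CO[C:7]1=[C:9](c2ccccn2)[CH2:3][N:1]=[N:5][CH2:8]1>>CO[C:7]([C:9](c1ccccn1)=[CH2:3])=[CH2:8].[N:1]#[N:5]`

`CO[C:7]1=[C:9](C(F)(F)F)[CH2:3][N:1]=[N:5][CH2:8]1>>CO[C:7]([C:9](C(F)(F)F)=[CH2:3])=[CH2:8].[N:1]#[N:5]`

As drawn, from left to right, either reaction is a retro-Diels-Alder loss of dinitrogen from a 3,6-dihydropyridazine to a diene.

One group separates the two starting materials: the 2-pyridyl member carries a pyridine ring on C9, joined through the ring carbon next to the pyridine nitrogen, and the trifluoromethyl member carries a trifluoromethyl group on that same carbon. Everything else in the drawings is shared. Each reactant is a six-membered ring holding two neighbouring nitrogens and one carbon-carbon double bond. Going round the ring, C7 bears a methoxy group and is double-bonded to C9; C9 is joined to the methylene carbon C3; C3 is joined to N1; N1 is double-bonded to N5; N5 is joined to the methylene carbon C8; and C8 is joined to C7. In both reactions C3-N1 and C8-N5 break. C3-C9 rises to a double bond, C7-C8 rises to a double bond, and C9-C7 drops to a single bond. N5-N1 becomes the triple bond of dinitrogen. The changed group stands on C9, an atom that keeps its three neighbours, right next to C3, which loses its bond to N1. The products are dinitrogen and an open-chain diene, with C3 and C8 as its two methylene ends and the changed group on C9, one of its inner carbons.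

A gap is called only where it is larger than 1.0 kcal/mol; the kind of energy and the level stay the same throughout: electronic energy, at B3LYP-D3(BJ)/def2-SVP; both members' barriers are counted from the reactant at its lowest located minimum; each structure is the one optimised in the gas phase, with the solvent model added by a single-point calculation.

For the 2-pyridyl member the barrier in the gas phase is 10.5 kcal/mol, for the trifluoromethyl member it is 10.4 kcal/mol; with 0.1 kcal/mol between the two, the barriers are too close to call.

In a conductor-like polarizable continuum model of acetonitrile, the 2-pyridyl member has a barrier of 13.0 kcal/mol and the trifluoromethyl member one of 10.3 kcal/mol: the trifluoromethyl member has the lower barrier, by 2.7 kcal/mol.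

Between the gas phase and the conductor-like model of acetonitrile the two barriers move by +2.5 kcal/mol (the 2-pyridyl member) and -0.1 kcal/mol (the trifluoromethyl member); the trifluoromethyl member's barrier less the 2-pyridyl member's makes a gap of -0.1 kcal/mol before the change and of -2.7 kcal/mol after, a move of 2.6 kcal/mol.

Taking the counted pairs of the class together, 315 pairs of 253 reactions, a single barrier moves by a median of 1.9 kcal/mol, the gap of a pair by a median of 0.4 kcal/mol, signs left aside; eight of ten gaps stay within 0.8 kcal/mol; the order that is called in the gas phase, in 144 pairs, stands in the conductor-like model of acetonitrile in 124, is turned round in 1 and is too close to call in 19; the count takes in this pair too.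

As for a further pair of this class, the estimate of the gap in the conductor-like model of acetonitrile is the gap in the gas phase, to within 0.8 kcal/mol in eight cases of ten; a single barrier is another matter: its median move, 1.9 kcal/mol, is at least twice the gap's, 0.4 kcal/mol; none of these numbers says how accurate the continuum model is.

Worked on this pair: a move of 2.6 kcal/mol, beyond the allowance of 0.8 kcal/mol; in the gas phase the two are too close to call; in the conductor-like model of acetonitrile the trifluoromethyl member has the lower barrier.

How often such an estimate holds was counted on some computed cases of the class; for further cases it may hold less often.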